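`CC[B:3](CC)[CH2:9]/[CH:5]=[CH:1]/C(F)(F)F`

The question is how high the barrier of the step below is, and how that number moves with the kind of energy, the level of theory and the medium.

In the reactant B3 carries two ethyl groups and is bonded to C9, the methylene end of a three-carbon chain. The middle carbon C5 carries one hydrogen and is double-bonded to C1, and C1 carries the trifluoromethyl group. The reaction as drawn is `CC[B:3](CC)[CH2:9]/[CH:5]=[CH:1]/C(F)(F)F>>CC[B:3](CC)[C@@H:1](C(F)(F)F)[CH:5]=[CH2:9]`. B3-C1 forms and B3-C9 breaks, and C9-C5 rises to a double bond and C5-C1 drops to a single bond.

As drawn, from left to right, this step is a 1,3-borotropic shift of an allylboron compound.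

The trifluoromethyl group on C1 should make the alkene a weaker donor toward boron. The forecaster also took C1 to be the carbon most depleted by that group, probably mistakenly, since a trifluoromethyl group usually leaves the far alkene carbon, here C5, the more electron-poor. The forecaster expected a barrier raised above that of an unsubstituted allyl unit. The forecaster reasoned that the terminal vinyl group of the product would cost alkene stabilization. The new boron-carbon bond to the secondary carbon should be weaker as well. The forecaster concluded that the rearrangement should be mildly uphill.

Here the level is ωB97M-V/def2-TZVP//B3LYP-D3(BJ)/def2-SVP in the gas phase, energies are told in electronic energy and a barrier is measured from the reactant at its lowest located minimum, save where something else is named. The calculation places the saddle point at a 12.1 kcal/mol barrier at ωB97M-V/def2-TZVP//B3LYP-D3(BJ)/def2-SVP in the gas phase, in electronic energy, above the reactant at its lowest located minimum. The blind forecast of 18.0 kcal/mol for the barrier in electronic energy above the reactant at its lowest located minimum at ωB97M-V/def2-TZVP//B3LYP-D3(BJ)/def2-SVP in the gas phase lies 5.9 kcal/mol over the calculated value.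

Next come the other kinds of energy. Zero-point energy enters with a 13.6 kcal/mol barrier at ωB97M-V/def2-TZVP//B3LYP-D3(BJ)/def2-SVP in the gas phase, in electronic energy with zero-point energy, above the reactant at its lowest located minimum. Enthalpy gives a 12.5 kcal/mol barrier at ωB97M-V/def2-TZVP//B3LYP-D3(BJ)/def2-SVP in the gas phase, in enthalpy, above the reactant at its lowest located minimum. Free energy gives a 17.3 kcal/mol barrier at ωB97M-V/def2-TZVP//B3LYP-D3(BJ)/def2-SVP in the gas phase, in free energy (harmonic, 1 atm), above the reactant at its lowest located minimum.

The treatment of low modes after Grimme gives each vibration an entropy between that of a harmonic oscillator and that of a free rotor, closer to the rotor the softer the vibration, while zero-point energy and enthalpy stay harmonic. This treatment yields a 15.6 kcal/mol barrier at ωB97M-V/def2-TZVP//B3LYP-D3(BJ)/def2-SVP in the gas phase, in free energy (low modes after Grimme, 1 atm), above the reactant at its lowest located minimum. The other standard state gives a 17.3 kcal/mol barrier at ωB97M-V/def2-TZVP//B3LYP-D3(BJ)/def2-SVP in the gas phase, in free energy (harmonic, 1 M), above the reactant at its lowest located minimum and a 15.6 kcal/mol barrier at ωB97M-V/def2-TZVP//B3LYP-D3(BJ)/def2-SVP in the gas phase, in free energy (low modes after Grimme, 1 M), above the reactant at its lowest located minimum.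

The level of theory is the next question. Across the levels, keeping the structures of the saddle point and of the minima on both sides as B3LYP-D3(BJ)/def2-SVP gave them, the barrier in electronic energy above the reactant at its lowest located minimum in the gas phase is 13.2 kcal/mol at B3LYP-D3(BJ)/def2-SVP, 7.8 kcal/mol at M06-2X/6-31G(d), 10.9 kcal/mol at PBE0-D3(BJ)/def2-TZVP and 12.1 kcal/mol at ωB97M-V/def2-TZVP. Set against the level of the geometries, two shifts stand out. First, from B3LYP-D3(BJ)/def2-SVP to M06-2X/6-31G(d)//B3LYP-D3(BJ)/def2-SVP the barrier, counted from the reactant at its lowest located minimum, falls by 5.4 kcal/mol; both barriers are in electronic energy in the gas phase. Second, from B3LYP-D3(BJ)/def2-SVP to PBE0-D3(BJ)/def2-TZVP//B3LYP-D3(BJ)/def2-SVP the barrier, counted from the reactant at its lowest located minimum, falls by 2.3 kcal/mol; both barriers are in electronic energy in the gas phase.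

The medium comes last. For acetonitrile, going from the gas phase to a conductor-like polarizable continuum model of acetonitrile at B3LYP-D3(BJ)/def2-SVP, in electronic energy, moves the barrier, counted from the reactant at its lowest located minimum, by 0.2 kcal/mol: the two values count as about the same, and going from the gas phase to the SMD (solvation model based on density) continuum model of acetonitrile at B3LYP-D3(BJ)/def2-SVP, in electronic energy, moves the barrier, counted from the reactant at its lowest located minimum, by 0.3 kcal/mol: the two values count as about the same. For toluene, going from the gas phase to a conductor-like polarizable continuum model of toluene at B3LYP-D3(BJ)/def2-SVP, in electronic energy, moves the barrier, counted from the reactant at its lowest located minimum, by 0.1 kcal/mol: the two values count as about the same, and going from the gas phase to the SMD (solvation model based on density) continuum model of toluene at B3LYP-D3(BJ)/def2-SVP, in electronic energy, moves the barrier, counted from the reactant at its lowest located minimum, by 0.4 kcal/mol: the two values count as about the same.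

The step ends at a reaction energy of -0.4 kcal/mol at ωB97M-V/def2-TZVP//B3LYP-D3(BJ)/def2-SVP in the gas phase, in electronic energy, between the minima at the two ends of the path. The geometry's level gives a reaction energy of -1.2 kcal/mol at B3LYP-D3(BJ)/def2-SVP in the gas phase, in electronic energy, between the minima at the two ends of the path. The calculation also gives a reaction energy of 0.3 kcal/mol at ωB97M-V/def2-TZVP//B3LYP-D3(BJ)/def2-SVP in the gas phase, in electronic energy, between the reactant and the product, each at its lowest located minimum. The blind forecast of 4.0 kcal/mol for the reaction energy in electronic energy between the reactant and the product, each at its lowest located minimum at ωB97M-V/def2-TZVP//B3LYP-D3(BJ)/def2-SVP in the gas phase lies 3.7 kcal/mol over the calculated value.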